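`[N-:1]=[N+:3]=[O:2].CCC/[CH:7]=[CH:9]/C>>CCC[C@@H:7]1[O:2][N:3]=[N:1][C@H:9]1C`

`[N-:1]=[N+:3]=[O:2].C/[CH:9]=[CH:7]/CC#N>>C[C@H:9]1[N:1]=[N:3][O:2][C@@H:7]1CC#N`

One class holds both reactions shown: taken from left to right as drawn, either one is a 1,3-dipolar cycloaddition of nitrous oxide to an alkene.

The propyl member and the cyanomethyl member start from the same nitrous oxide, with N3 between N1 and O2, and each alkene carries a methyl group on C9 of its C7-C9 double bond. The left-hand side of each reaction holds these two separate molecules. The right-hand side holds one molecule, a ring of five atoms: O2, N3, N1, C9 and C7. That ring has two bonds the left-hand side lacks: O2-C7 forms and N1-C9 forms. The C7-C9 double bond drops to a single bond, and O2-N3 drops to a single bond. The propyl member has a propyl chain on C7. The cyanomethyl member has a cyanomethyl group there, its methylene carbon bonded to C7 and carrying the cyano group. This changed group sits directly on C7 on both sides: on an alkene carbon at the left, and at the right on the ring carbon bonded to O2.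

Lower means more negative or less positive, and a lower member is named only where the two differ by more than 1.0 kcal/mol; gas phase and electronic energy are common to the four reaction energies; the structures of reactants and products were optimised once, at B3LYP-D3(BJ)/def2-SVP, and both levels use them; for both members the reaction energy is taken between the separate, relaxed molecules of the two sides, right-hand side less left-hand side.

The propyl member's reaction energy at B3LYP-D3(BJ)/def2-SVP amounts to -9.8 kcal/mol, the cyanomethyl member's to -8.5 kcal/mol: the propyl member is lower in reaction energy by 1.3 kcal/mol.

Taken at B3LYP-D3(BJ)/def2-TZVP, the reaction energy is -6.2 kcal/mol in the propyl member's case and -5.1 kcal/mol in the cyanomethyl member's: the propyl member is lower in reaction energy by 1.1 kcal/mol.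

The difference, the cyanomethyl member's reaction energy less the propyl member's, is itself a reaction energy: that of a formal exchange, the cyanomethyl member's reaction run forwards and the propyl member's run backwards.

The shifts from B3LYP-D3(BJ)/def2-SVP to B3LYP-D3(BJ)/def2-TZVP are +3.6 kcal/mol (the propyl member) and +3.4 kcal/mol (the cyanomethyl member); the difference between the two changes by 0.2 kcal/mol, from +1.3 kcal/mol to +1.1 kcal/mol.

For 245 counted pairs from 216 reactions of the class, the median sizes are 3.9 kcal/mol for the shift of a reaction energy and 0.4 kcal/mol for the change of a difference; in eight pairs out of ten the change stays at 0.8 kcal/mol or less; ranking is possible at B3LYP-D3(BJ)/def2-SVP for 179 pairs: at B3LYP-D3(BJ)/def2-TZVP the ranking comes out the same in 162, opposite in none, too close to call in 17; this pair is one of the pairs counted for the class.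

Given a further pair from this class, the difference at B3LYP-D3(BJ)/def2-TZVP can be put equal to the one at B3LYP-D3(BJ)/def2-SVP, a rule that is off by 0.8 kcal/mol or less eight times out of ten; the ranking is kept in 162 of 179 ranked pairs; for a single reaction energy the median shift is 3.9 kcal/mol: at least twice a difference's 0.4 kcal/mol; agreement between the two settings is counted; the accuracy of either level is a separate matter.

For this pair the rule is off by 0.2 kcal/mol, a miss within the 0.8 kcal/mol that covers eight pairs in ten; at B3LYP-D3(BJ)/def2-SVP as at B3LYP-D3(BJ)/def2-TZVP, the lower reaction energy belongs to the propyl member.

How often such an estimate holds was counted on some computed cases of the class; for further cases it may hold less often.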